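On the left of `FC(F)(F)[C:7]#[N+:5][O-:9].CN(c1ccccc1)[C:8]#[N:3]>>CN(c1ccccc1)[c:8]1[o:9][n:5][c:7](C(F)(F)F)[n:3]1` stand two molecules. A trifluoromethyl group sits on C7, and C7 is triple-bonded to N5, which bears a formal plus charge and carries O9 with a formal minus charge. In the other partner, C8 and N3 make up a cyano group, and C8 is attached to a nitrogen that also bears a methyl group and a phenyl ring. On the right, C8, O9, N5, C7 and N3 make up a ring of five atoms, and that nitrogen with its methyl group and phenyl ring stays on C8, while the trifluoromethyl group stays on C7. Two new bonds are needed, C7-N3 and O9-C8.

The step drawn here, read from left to right, is a 1,3-dipolar cycloaddition of a nitrile oxide to a nitrile.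

A chemist asks for the barrier and hopes for one figure, yet one saddle point can be quoted in several ways. How high is it? Measured from where? How far does the figure move when the method or the surroundings change?

Energies are given in electronic energy at ωB97M-V/def2-TZVP//B3LYP-D3(BJ)/def2-SVP in the gas phase, unless something else is named, and a barrier is counted from the separated molecules. For this pair, the calculation finds a barrier in electronic energy above the separated molecules at ωB97M-V/def2-TZVP//B3LYP-D3(BJ)/def2-SVP in the gas phase that comes to 12.2 kcal/mol.

Two partners can also meet and settle into a complex, and that gives the count a second starting point. From there, the same saddle point has a barrier in electronic energy above the complex of the two partners at ωB97M-V/def2-TZVP//B3LYP-D3(BJ)/def2-SVP in the gas phase that comes to 18.0 kcal/mol.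

The method that produced the geometries offers its own view of the distance between these two starting points. There, counted from the complex of the two partners the barrier in electronic energy at B3LYP-D3(BJ)/def2-SVP in the gas phase is 7.5 kcal/mol higher than counted from the separated molecules. One caution: in a basis of this size each partner borrows the other's basis functions once the two are close, which lowers the complex and the transition state by a few kcal/mol against the separated molecules (basis-set superposition).

Now leave the geometries alone and change only the method used for the energy. What happens to the barrier?

On the geometries optimised at B3LYP-D3(BJ)/def2-SVP, the saddle point's and those of the minima on both sides, the barrier in electronic energy above the separated molecules in the gas phase comes to 8.1 kcal/mol at B3LYP-D3(BJ)/def2-SVP, 11.3 kcal/mol at M06-2X/6-31G(d), 8.5 kcal/mol at PBE0-D3(BJ)/def2-SVP and 12.2 kcal/mol at ωB97M-V/def2-TZVP. Set against the method that produced the geometries, going from B3LYP-D3(BJ)/def2-SVP to M06-2X/6-31G(d)//B3LYP-D3(BJ)/def2-SVP, in electronic energy in the gas phase, raises the barrier, counted from the separated molecules, by 3.2 kcal/mol. For the next method along, going from B3LYP-D3(BJ)/def2-SVP to PBE0-D3(BJ)/def2-SVP//B3LYP-D3(BJ)/def2-SVP, in electronic energy in the gas phase, moves the barrier, counted from the separated molecules, by 0.4 kcal/mol, which counts as about the same.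

A real reaction needs a solvent, so the last change is the surroundings. The calculation tries two solvents, each with two models. For the first solvent, going from the gas phase to a conductor-like polarizable continuum model of toluene at B3LYP-D3(BJ)/def2-SVP, in electronic energy, raises the barrier, counted from the separated molecules, by 2.2 kcal/mol, and going from the gas phase to the SMD (solvation model based on density) continuum model of toluene at B3LYP-D3(BJ)/def2-SVP, in electronic energy, raises the barrier, counted from the separated molecules, by 2.1 kcal/mol. For the second solvent, going from the gas phase to a conductor-like polarizable continuum model of acetonitrile at B3LYP-D3(BJ)/def2-SVP, in electronic energy, raises the barrier, counted from the separated molecules, by 4.0 kcal/mol, and going from the gas phase to the SMD (solvation model based on density) continuum model of acetonitrile at B3LYP-D3(BJ)/def2-SVP, in electronic energy, raises the barrier, counted from the separated molecules, by 3.8 kcal/mol.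

Where does the step lead once the ring has closed?

The step has a reaction energy of -57.1 kcal/mol in electronic energy between the minima at the two ends of the path at B3LYP-D3(BJ)/def2-SVP in the gas phase.

It also has a reaction energy of -64.1 kcal/mol in electronic energy between the minima at the two ends of the path at ωB97M-V/def2-TZVP//B3LYP-D3(BJ)/def2-SVP in the gas phase.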